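Two bonds have to be made in `OC[c:4]1[n:9][n:8][cH:1][n:10][n:2]1.[CH:11]#[CH:3]>>OC[C@:4]12[N:9]=[N:8][C@H:1]([N:10]=[N:2]1)[CH:3]=[CH:11]2`: C4-C11 and C1-C3. Nothing has to be broken outright. The six-membered ring of `OC[c:4]1[n:9][n:8][cH:1][n:10][n:2]1` carries the hydroxymethyl group on C4 and a hydrogen on C1, and these two ring carbons take up the two ends of `[CH:11]#[CH:3]`. As drawn, C4-N2, N10-C1, C4-N9 and N8-C1 each drop to a single bond, N2-N10 and N9-N8 each rise to a double bond, and C11-C3 goes from triple to double. In the product, C4 and C1 are joined by three bridges of two atoms each: N9 and N8, N2 and N10, C11 and C3.

The step drawn here, read from left to right, is a Diels-Alder reaction of an azine with an alkyne.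

Where does the geometry of this step come from? The saddle point and the minima on both sides were optimised at B3LYP-D3(BJ)/def2-SVP, and each other level here is a single point on those geometries. How high is the barrier at each level? What does the reaction energy come to? And how far does each barrier lie from the one at the geometry's own level?

Unless something else is named, an energy here is an electronic energy at B3LYP-D3(BJ)/def2-SVP in the gas phase and a barrier is counted from the separated molecules. For the geometry's own level, the calculation finds a 10.7 kcal/mol barrier at B3LYP-D3(BJ)/def2-SVP in the gas phase, in electronic energy, above the separated molecules.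

What does the same basis set give once the dispersion term is taken out of the level? That single point comes to a 17.7 kcal/mol barrier at B3LYP/def2-SVP//B3LYP-D3(BJ)/def2-SVP in the gas phase, in electronic energy, above the separated molecules.

And with the dispersion term kept and the basis set changed? The same saddle point then stands at an 8.9 kcal/mol barrier at B3LYP-D3(BJ)/6-31G(d)//B3LYP-D3(BJ)/def2-SVP in the gas phase, in electronic energy, above the separated molecules.

Two further levels remain. On that same basis set, a different density functional yields a 10.1 kcal/mol barrier at M06-2X/6-31G(d)//B3LYP-D3(BJ)/def2-SVP in the gas phase, in electronic energy, above the separated molecules. The remaining level brings both its own functional and its own basis set, and with them the saddle point carries a 14.9 kcal/mol barrier at ωB97M-V/def2-TZVP//B3LYP-D3(BJ)/def2-SVP in the gas phase, in electronic energy, above the separated molecules.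

What separates the two ends of the step? The geometry's own level puts a reaction energy of -43.0 kcal/mol at B3LYP-D3(BJ)/def2-SVP in the gas phase, in electronic energy, between the separate, relaxed molecules of the two sides on it. Taking the levels in the same order, the next entry is a reaction energy of -36.6 kcal/mol at B3LYP/def2-SVP//B3LYP-D3(BJ)/def2-SVP in the gas phase, in electronic energy, between the separate, relaxed molecules of the two sides. Then comes a reaction energy of -46.3 kcal/mol at B3LYP-D3(BJ)/6-31G(d)//B3LYP-D3(BJ)/def2-SVP in the gas phase, in electronic energy, between the separate, relaxed molecules of the two sides. The fourth level yields a reaction energy of -47.0 kcal/mol at M06-2X/6-31G(d)//B3LYP-D3(BJ)/def2-SVP in the gas phase, in electronic energy, between the separate, relaxed molecules of the two sides. The remaining level yields a reaction energy of -42.3 kcal/mol at ωB97M-V/def2-TZVP//B3LYP-D3(BJ)/def2-SVP in the gas phase, in electronic energy, between the separate, relaxed molecules of the two sides.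

How far does each barrier lie from the geometry's own level? For the dispersion term, at B3LYP-D3(BJ)/def2-SVP, in electronic energy, the D3(BJ) dispersion term lowers the barrier, counted from the separated molecules, by 7.0 kcal/mol.

Turning to the basis set, in electronic energy in the gas phase, the change from B3LYP-D3(BJ)/def2-SVP to B3LYP-D3(BJ)/6-31G(d)//B3LYP-D3(BJ)/def2-SVP lowers the barrier, counted from the separated molecules, by 1.8 kcal/mol.

Next in the order of levels, in electronic energy in the gas phase, the change from B3LYP-D3(BJ)/def2-SVP to M06-2X/6-31G(d)//B3LYP-D3(BJ)/def2-SVP moves the barrier, counted from the separated molecules, by 0.6 kcal/mol: the two values count as about the same.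

For the remaining level, in electronic energy in the gas phase, the change from B3LYP-D3(BJ)/def2-SVP to ωB97M-V/def2-TZVP//B3LYP-D3(BJ)/def2-SVP raises the barrier, counted from the separated molecules, by 4.2 kcal/mol.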